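The forecaster thought first of a proton hop across the molecule. Let us put the structure on the board and follow that thought. We have `N[C:2](C1C[CH2:8]1)=[O:1]`, a cyclopropane ring that carries an amide group, and the product is drawn as `N[C+:2]([C@@H]1C[CH-:8]1)[OH:1]`. Reading the two drawings side by side, H8 sits on the ring carbon C8 at the start and on the carbonyl oxygen O1 at the end. C8-H8 breaks, O1-H8 forms. C2-O1 is drawn double on the left and single on the right, so it drops to a single bond. The product carries a formal negative charge on C8 and a formal positive charge on C2. The reacting atoms close a ring of five at the transition state: O1, C2, the ring carbon that bears the amide group, C8 and H8.

Now the forecast. The forecaster reasoned that C8 is not the neighbour of C2, so the negative charge would have nowhere to spread. It pictured a carbanion that would stay localized on the three-membered ring. The forecaster held that the hydroxyl and amino lone pairs would help the cationic carbon, but it judged that this help could not pay for an isolated carbanion with no solvent around it. The product was therefore expected to be costly to reach. The forecaster concluded that the transition state should look like that product, with the hydrogen mostly handed over. The bond to carbon was expected to be considerably stretched, and the new bond to oxygen was expected to be close to a normal hydroxyl length yet still longer than one. The forecaster argued that a hydrogen passing through a bent five-atom arrangement would add further cost. It expected this transfer to be among the most expensive unimolecular steps one could draw.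

We turn to the calculation, geometry first. The starting structure has C8-H8 measuring 1.09 Å at the reactant end of the path, and the finished hydroxyl group has O1-H8 measuring 0.97 Å at the product end of the path. Between these two, the saddle point shows 1.22 Å for O1-H8 and 1.55 Å for C8-H8 at the transition state. It carries a single imaginary frequency of 1522i cm-1, and the motion is that of the hydrogen between its two partners: of the stretching of the two forming and breaking bonds in the imaginary mode, O1-H8 makes up 53%.

How far have the bonds changed there? A word on terms: by bond order is meant the Wiberg bond order in the IAO basis, by charge the IAO charge, at B3LYP-D3(BJ)/def2-SVP. The calculation gives a bond order of 0.47 for O1-H8 at the transition state and a bond order of 0.41 for C8-H8, and beside them a bond order of 1.32 for C2-O1. Expressed as progress, on average the two forming and breaking bonds stand at 57% of their change in bond order. As for the course of events, along the path the bonds change in one stage.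

Where does the charge go? On the carbon that gives up the hydrogen the calculation finds a charge of -0.26 e on C8 at the reactant end of the path, then a charge of -0.45 e on C8 at the transition state. The travelling hydrogen has a charge of 0.14 e on H8 at the reactant end of the path, then a charge of 0.29 e on H8 at the transition state.

Now we need energies, and a convention for them: what follows is electronic energy at ωB97M-V/def2-TZVP on geometries from B3LYP-D3(BJ)/def2-SVP in the gas phase wherever nothing else is named, with each barrier counted from the minimum at the reactant end of the path. The calculation gives a barrier of 96.7 kcal/mol in electronic energy above the minimum at the reactant end of the path at ωB97M-V/def2-TZVP//B3LYP-D3(BJ)/def2-SVP in the gas phase. The product end is reached with a reaction energy of 78.3 kcal/mol in electronic energy between the minima at the two ends of the path at ωB97M-V/def2-TZVP//B3LYP-D3(BJ)/def2-SVP in the gas phase.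

That leaves the guesses, one at a time. On the new bond to oxygen, the blind forecast of 1.14 Å for O1-H8 at the transition state came out 0.08 Å too short, which counts as a hit. On the bond to carbon, the forecast of 1.48 Å for C8-H8 came out 0.07 Å too short, which counts as a hit. On the look of the saddle point, the blind forecast that the transition state would be late does not hold: the transition state is central. On the height of the climb, the blind forecast of 78.0 kcal/mol for the barrier in electronic energy above the minimum at the reactant end of the path at ωB97M-V/def2-TZVP//B3LYP-D3(BJ)/def2-SVP in the gas phase came out 18.7 kcal/mol too low.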